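`CC(=O)N(C)[c:3]1[n:8][n:6][cH:4][n:10][n:9]1.CO/[CH:1]=[CH:5]/C=O`

Let us start with what is on the board. The six-membered ring carries four nitrogens, with a nitrogen bearing a methyl and an acetyl group on C3 and a hydrogen on C4. The alkene carries a methoxy group on C1 and an aldehyde group on C5. We write the step as `CC(=O)N(C)[c:3]1[n:8][n:6][cH:4][n:10][n:9]1.CO/[CH:1]=[CH:5]/C=O>>CO[C@@H:1]1[C@@H:4]2[N:6]=[N:8][C@@:3](N(C)C(C)=O)([N:9]=[N:10]2)[C@H:5]1C=O`. As drawn, from left to right, this step is a Diels-Alder reaction of an azine with an alkene or allene. Two new bonds form, C3-C5 and C4-C1, while C5-C1 drops to a single bond and N9-N10 and N8-N6 rise to double bonds.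

One would expect the four ring nitrogens to leave the ring short of electrons, so the alkene should supply them. The forecaster reasoned that the methoxy group would push density into the alkene, while it thought the aldehyde would partly cancel that push. The nitrogen on C3 should be a weak donor and should slow the step slightly. The forecaster expected a barrier above that of a methoxy alkene alone on a bare ring. It reasoned that two new bonds would pay for the loss of the ring's stabilisation and of two pi bonds. The adduct should lie clearly below the reactants.

Now we need energies. The setting, unless another is named: electronic energy, ωB97M-V/def2-TZVP//B3LYP-D3(BJ)/def2-SVP, the gas phase, with a barrier measured from the separated molecules. How high is the saddle point? The calculation finds a 19.1 kcal/mol barrier in electronic energy above the separated molecules at ωB97M-V/def2-TZVP//B3LYP-D3(BJ)/def2-SVP in the gas phase. The blind forecast of 22.0 kcal/mol for the barrier in electronic energy above the separated molecules at ωB97M-V/def2-TZVP//B3LYP-D3(BJ)/def2-SVP in the gas phase was 2.9 kcal/mol too high.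

Next we bring in the vibrations, and zero-point energy gives a 20.2 kcal/mol barrier in electronic energy with zero-point energy above the separated molecules at ωB97M-V/def2-TZVP//B3LYP-D3(BJ)/def2-SVP in the gas phase. Enthalpy comes out as a 19.5 kcal/mol barrier in enthalpy above the separated molecules at ωB97M-V/def2-TZVP//B3LYP-D3(BJ)/def2-SVP in the gas phase. For free energy we write down a 35.0 kcal/mol barrier in free energy (harmonic, 1 atm) above the separated molecules at ωB97M-V/def2-TZVP//B3LYP-D3(BJ)/def2-SVP in the gas phase.

The treatment of low modes after Grimme places each vibration's entropy between that of a harmonic oscillator and that of a free rotor, closer to the rotor the softer the vibration, and it leaves zero-point energy and enthalpy harmonic. That treatment yields a 35.0 kcal/mol barrier in free energy (low modes after Grimme, 1 atm) above the separated molecules at ωB97M-V/def2-TZVP//B3LYP-D3(BJ)/def2-SVP in the gas phase. With the standard state changed, we arrive at a 33.1 kcal/mol barrier in free energy (low modes after Grimme, 1 M) above the separated molecules at ωB97M-V/def2-TZVP//B3LYP-D3(BJ)/def2-SVP in the gas phase.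

Now we move the zero of the count. The same saddle point then shows a 27.6 kcal/mol barrier in electronic energy above the complex of the two partners at ωB97M-V/def2-TZVP//B3LYP-D3(BJ)/def2-SVP in the gas phase. The low-mode treatment on this zero gives a 29.5 kcal/mol barrier in free energy (low modes after Grimme, 1 M) above the complex of the two partners at ωB97M-V/def2-TZVP//B3LYP-D3(BJ)/def2-SVP in the gas phase. Counted from the complex of the two partners the barrier in electronic energy at B3LYP-D3(BJ)/def2-SVP in the gas phase is 11.4 kcal/mol higher than counted from the separated molecules. The depth of the complex is no sharp number here: in a double-zeta basis close partners borrow each other's basis functions, and that lowers both the complex and the transition state by a few kcal/mol against the separated molecules.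

Where does the step lead? We find a 1.4 kcal/mol reaction energy in electronic energy between the minima at the two ends of the path at ωB97M-V/def2-TZVP//B3LYP-D3(BJ)/def2-SVP in the gas phase. We also note a 9.3 kcal/mol reaction energy in electronic energy between the minima at the two ends of the path at B3LYP-D3(BJ)/def2-SVP in the gas phase. The step has a -11.2 kcal/mol reaction energy in electronic energy between the separate, relaxed molecules of the two sides at ωB97M-V/def2-TZVP//B3LYP-D3(BJ)/def2-SVP in the gas phase. The blind forecast of -24.0 kcal/mol for the reaction energy in electronic energy between the separate, relaxed molecules of the two sides at ωB97M-V/def2-TZVP//B3LYP-D3(BJ)/def2-SVP in the gas phase was 12.8 kcal/mol too low.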